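Note for later, one step only. Bonds to make and break in `COC(OC)[C:4]1=[C:5](Cl)[CH2:7][N:6]=[N:8][CH2:3]1>>COC(OC)[C:4]([C:5](Cl)=[CH2:7])=[CH2:3].[N:6]#[N:8]`: C7-N6 and C3-N8 break, and every other change is one of bond order between atoms that are already joined.

As drawn, from left to right, this step is a retro-Diels-Alder loss of dinitrogen from a 3,6-dihydropyridazine to a diene.

The reactant is one neutral molecule with a six-membered ring. Going round the ring as drawn: C4, C5, C7, N6, N8, C3, and back to C4. It holds two double bonds, C5-C4 between carbons and N8-N6 between the two nitrogens. C3 and C7 are the two methylene carbons of the ring; each has two hydrogens, and each is bonded to one nitrogen and to one carbon of the carbon-carbon double bond. C3 links N8 to C4, and C7 links N6 to C5.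

Beyond the ring, the substituents are easy to place. C4 bears the dimethoxymethyl group, a carbon with one hydrogen and two methoxy groups on it. C5 bears chlorine. N6 and N8 bear nothing beyond their ring bonds. The two sides of the ring differ as drawn, so C7-N6 and C3-N8 are two different bonds: C7 stands next to the chlorine-bearing carbon, C3 next to the carbon with the dimethoxymethyl group.

Now the order changes. C7-C5 rises to a double bond, C4-C3 rises to a double bond, N8-N6 rises to a triple bond, and C5-C4 drops to a single bond.

The ring is gone in the products: N6 and N8 make up free dinitrogen, and the four carbons make up an open chain with two methylene ends, still bearing chlorine and the dimethoxymethyl group.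

Counted from the reactant at its lowest located minimum; in this class one molecule passes through the saddle point; all at B3LYP-D3(BJ)/def2-SVP in the gas phase, the geometries and harmonic frequencies too.

Zero-point energy is what a molecule's vibrations keep at absolute zero; a barrier takes in its change from starting point to saddle point.

The barrier goes from 11.2 kcal/mol in electronic energy to 9.4 kcal/mol with zero-point energy: by -1.8 kcal/mol.

Four in five of 337 counted reactions of the class show a correction from -2.0 kcal/mol to -1.6 kcal/mol, median -1.8 kcal/mol.

A margin of 0.2 kcal/mol around the electronic barrier less 1.8 kcal/mol took in at least four in five of these reactions: keep it for a further reaction.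

Here: 11.2 kcal/mol less 1.8 kcal/mol leaves 9.4 kcal/mol, against 9.4 kcal/mol computed: 0.0 kcal/mol apart, inside the margin.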